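What did the forecaster have in hand? The drawn structures, the list of bonds that change, the method and the medium; no energy, no length, no bond order. The reactant is `[H]/N=C(\O)C[N:5](C)[CH2:9][NH2:3]`. It carries a methylene carbon, C9, between the tertiary nitrogen N5 and the amino nitrogen N3. On the product side stand `[NH2+:3]=[CH-:9]` and `[H]/N=C(\O)C[NH:5]C`. Reading one side against the other, C9-N5 breaks, C9-H9 breaks and N5-H9 forms, so H9 passes from C9 to the very nitrogen that departs from C9.

How high should such a step be? The forecaster reasoned that the carbon fragment left over would be a costly species, and that nothing in the departing amine would make up for it. It reasoned that H9 would have to cross a triangle of C9, H9 and N5 and would be poorly bonded to both partners at the saddle point. The forecaster thought that the group further out on the chain would be too remote to help. The forecaster judged that only the lone pair of N3 would give assistance at C9, and that this would still leave a very high barrier. From the same grounds it expected a late transition state, with the bond between C9 and N5 largely broken and the bond between C9 and H9 clearly stretched.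

What has to be known to test this? The geometry of the saddle point comes to hand as the opening item. Three of the four named atoms form a ring there, and the optimised structure carries a single imaginary frequency of 1122i cm-1. For the bond to the departing nitrogen, the starting value is C9-N5 measuring 1.47 Å at the reactant end of the path, and the saddle point has C9-N5 measuring 2.34 Å at the transition state. On this length, the forecast of 2.05 Å for C9-N5 is 0.29 Å shorter than the calculated value. Next the bond to the migrating hydrogen: the path sets out with C9-H9 measuring 1.10 Å at the reactant end of the path and reaches C9-H9 measuring 1.21 Å at the transition state. The forecast of 1.45 Å for C9-H9 is 0.24 Å longer than the calculated value. The new bond shows N5-H9 measuring 1.40 Å.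

Lengths alone leave open how far each bond has changed. A convention is needed: the charges are IAO charges and the bond orders are of Wiberg's kind, in the IAO basis, at B3LYP-D3(BJ)/def2-SVP. By that count, C9-N5 has covered 56% of the way to its product bond order at the transition state, while C9-H9 has covered 36% of the way to its product bond order. For the forming bond, N5-H9 has covered 35% of the way to its product bond order. Over all of them, on average the three forming and breaking bonds stand at 43% of their change in bond order. Where on the path does that place the saddle point? The blind forecast that the transition state would be late does not hold: the saddle point is central.

The energy remains, and it needs its terms fixed: unless something else is named, an energy here is an electronic energy at ωB97M-V/def2-TZVP on geometries from B3LYP-D3(BJ)/def2-SVP in the gas phase, and a barrier is counted from the minimum at the reactant end of the path. The products end of the path gives a reaction energy in electronic energy between the minima at the two ends of the path at ωB97M-V/def2-TZVP//B3LYP-D3(BJ)/def2-SVP in the gas phase that comes to 46.6 kcal/mol. The climb to the saddle point comes out as a 70.0 kcal/mol barrier in electronic energy above the minimum at the reactant end of the path at ωB97M-V/def2-TZVP//B3LYP-D3(BJ)/def2-SVP in the gas phase. As to that height, the blind forecast of 68.0 kcal/mol for the barrier in electronic energy above the minimum at the reactant end of the path at ωB97M-V/def2-TZVP//B3LYP-D3(BJ)/def2-SVP in the gas phase lies 2.0 kcal/mol under the calculated value and counts as a hit.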